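What could the forecaster see, and what could it not? It had the structures of the step, `C[S@@:9]([CH2:5][C:6](Br)=[CH2:1])=[O:4]>>C[S:9][O:4][CH2:1][C:6](Br)=[CH2:5]`, along with the bonds that change, the level and the medium. It had no number from the calculation, so the barrier, the lengths and the look of the transition state all had to be reasoned out.

As drawn, from left to right, this step is a [2,3]-sigmatropic rearrangement of an allylic sulfoxide or selenoxide (the Mislow-Evans type).

Start with the drawing. S9 carries a methyl group and O4, and it is bound to C5. C5 is a methylene joined to C6, and C6 bears the bromine and is double-bonded to the terminal C1. On the right, O4 stands between S9 and C1, and the methylene end at C5 is now the alkene terminus. So C1-O4 forms and C5-S9 breaks. C1-C6 drops to a single bond, C6-C5 rises to a double bond, and S9-O4 drops to a single bond. The reacting atoms S9, O4, C1, C6 and C5 form a ring of five atoms at the transition state.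

What would one say of the barrier from this alone? The forecaster reasoned that the sulfoxide should be more stable than its sulfenate isomer, so that the forward step should be uphill. It reasoned that the bromine on C6 should pull electron density from the alkene that must accept the oxygen, and that this should raise the barrier slightly. The forecaster inferred a figure for the barrier from these two thoughts.

And the lengths? The forecaster expected C1-O4 to remain long at the transition state and C5-S9 to be stretched by a similar fraction. It guessed a value for each bond. The forecaster concluded that the transition state should be central, because the two bonds should be stretched by similar relative amounts and the uphill step should be modest.

Now each of these has to be checked. Is there a single saddle point between the two ends at all? The optimised structure has a single imaginary frequency of 290i cm-1, and the path runs in one stage. What moves in that mode? C1-O4 makes up 69% of the stretching of the two forming and breaking bonds in the imaginary mode, and C5-S9 makes up 31% of the stretching of the two forming and breaking bonds in the imaginary mode.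

Next, how stretched is the breaking bond? Its length runs from C5-S9 at 1.89 Å at the reactant end of the path to C5-S9 at 2.48 Å at the transition state. The forecast of 2.40 Å for C5-S9 came out 0.08 Å too short, which counts as a hit.

The forming bond needs the same question. For it the calculation sets C1-O4 at 1.42 Å at the product end of the path beside C1-O4 at 2.03 Å at the transition state. The forecast of 2.15 Å for C1-O4 came out 0.12 Å too long, which counts as a hit.

Energies come next, and their terms must be fixed. Here energies are given in electronic energy with zero-point energy at B3LYP-D3(BJ)/def2-TZVP//B3LYP-D3(BJ)/def2-SVP in the gas phase, unless something else is named, and a barrier is counted from the reactant at its lowest located minimum. The step as a whole carries a 3.5 kcal/mol reaction energy in electronic energy with zero-point energy between the separate, relaxed molecules of the two sides at B3LYP-D3(BJ)/def2-TZVP//B3LYP-D3(BJ)/def2-SVP in the gas phase. And how high is the climb? The calculation gives a barrier of 19.8 kcal/mol in electronic energy with zero-point energy above the reactant at its lowest located minimum at B3LYP-D3(BJ)/def2-TZVP//B3LYP-D3(BJ)/def2-SVP in the gas phase. The blind forecast of 24.0 kcal/mol for the barrier in electronic energy with zero-point energy above the reactant at its lowest located minimum at B3LYP-D3(BJ)/def2-TZVP//B3LYP-D3(BJ)/def2-SVP in the gas phase came out 4.2 kcal/mol too high.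

That leaves the question of how far each bond has travelled, and lengths alone are one measure among several. Here by bond order is meant the Wiberg bond order in the IAO basis, by charge the IAO charge, at B3LYP-D3(BJ)/def2-SVP. The two bonds drawn as forming and breaking stand at C1-O4 with a bond order of 0.39 at the transition state and C5-S9 with a bond order of 0.36. What about the carbon frame between them? It shows C6-C5 with a bond order of 1.46 and C1-C6 with a bond order of 1.44. The sulfur-oxygen link stands at S9-O4 with a bond order of 1.17.

Has charge moved as well? The sulfur atom pairs S9 with a charge of 1.04 e at the reactant end of the path with S9 with a charge of 0.67 e at the transition state. The oxygen atom pairs O4 with a charge of -0.86 e at the reactant end of the path with O4 with a charge of -0.67 e at the transition state. At the carbon ends the pairs are C1 with a charge of -0.28 e at the reactant end of the path with C1 with a charge of -0.17 e at the transition state, and C5 with a charge of -0.39 e at the reactant end of the path with C5 with a charge of -0.29 e at the transition state.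

Progress along the path still has to be put in figures. C1-O4 has covered 38% of the way to its product bond order, and C5-S9 has covered 56% of the way to its product bond order. C5-S9 is further along than C1-O4 at the transition state. The two forming and breaking bonds have made 47% of their change in bond order on average at the transition state, and the saddle point has a synchronicity of 0.82 at the transition state.

Where, then, does the saddle point sit between the two ends? The blind forecast that the transition state would be central holds: the saddle point is central.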